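`CC[C@H]1[C@H]([N+](=O)[O-])[C@H:6]2[C:8](=O)[O:2][C@@H:1]1[CH:4]=[CH:7]2`

The bonds C6-C8 and C1-O2 of the reactant in `CC[C@H]1[C@H]([N+](=O)[O-])[C@H:6]2[C:8](=O)[O:2][C@@H:1]1[CH:4]=[CH:7]2>>O=[C:8]=[O:2].CC[C@H]1[C@H]([N+](=O)[O-])[CH:6]=[CH:7][CH:4]=[CH:1]1` are the two that have to break, and the drawing gives no bond that forms between atoms not already joined. The reactant is a lactone. Its carbonyl carbon C8 is joined to C6 and to the ring oxygen O2, and O2 is joined to C1. C1 and C6, each with one hydrogen, are linked in two further ways: through C4 and C7, which carry the one carbon-carbon double bond of the molecule, and through two saturated carbons. Of these two, the carbon next to C6 bears the nitro group and the carbon next to C1 bears the ethyl group. C8 and O2 leave with the carbonyl oxygen as carbon dioxide, in which O2-C8 rises to a double bond. New in the remaining six-membered carbon ring are the double bonds C6-C7 and C4-C1, while C7-C4 drops to a single bond. C6 and C1 are now double-bond carbons, each bearing its one hydrogen.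

For this reaction's class there is a card (the numbers of one class's reactions, counted together), made from 34 reactions that we computed ourselves; as drawn, each is a retro-Diels-Alder loss of carbon dioxide from the bicyclic adduct of a 2-pyrone and an alkene; these reactions all start from the adduct of 2-pyrone and an (E)-1,2-disubstituted alkene. Energies are electronic energies at ωB97M-V/def2-TZVP//B3LYP-D3(BJ)/def2-SVP in the gas phase; a barrier counts from the minimum at the reactant end of the path. The card's barriers: median 39.5 kcal/mol; eight in ten from 38.1 kcal/mol to 40.4 kcal/mol. For a member left out, the estimate by the others' median lies 0.8 kcal/mol from its calculated barrier on the mean; it comes within two kcal/mol for 94% of the members. Without this reaction in the count the card's median, its estimate, is 39.5 kcal/mol. This reaction's own calculation finds a barrier of 38.0 kcal/mol. This barrier lies at the lower edge of the span in which eight of ten of the card's barriers lie, within 0.1 kcal/mol of that end. By 1.5 kcal/mol the estimate is too high: a miss larger than the card's mean error, 0.8 kcal/mol. At the saddle point, in eight of ten of the card's reactions C6-C8 measures between 1.77 Å and 1.81 Å; the card's estimate is 1.78 Å, the calculated length 1.80 Å; in eight of ten of the card's reactions C1-O2 measures between 2.15 Å and 2.21 Å; the card's estimate is 2.18 Å, the calculated length 2.20 Å.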